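In `[CH2:2]=[O+:8][O-:4].FC(F)(F)C1(C(F)(F)F)CCC([OH:6])CC1>>FC(F)(F)C1(C(F)(F)F)CCC([O:6][CH2:2][O:8][OH:4])CC1`, the hydroxyl group O6-H6 sits on a carbon of a six-membered ring, and the ring carbon across from it carries two trifluoromethyl groups. The other reactant is a chain of three heavy atoms: the methylene carbon C2 is double-bonded to O8, which bears a formal positive charge, and O8 is bonded to O4, which bears a formal negative charge. As drawn, from left to right, this step is an addition of the O-H bond of a single water or alcohol molecule across a carbonyl oxide, computed in the gas phase. Partner A is `[CH2:2]=[O+:8][O-:4]`, which bears C2, O4 and O8, and partner B is `[OH:6]C1CCC(C(F)(F)F)(C(F)(F)F)CC1`, which bears H6 and O6. The drawn structures require two bonds to form and one to break: C2-O6 forms, O4-H6 forms and O6-H6 breaks, while C2-O8 drops to a single bond. Does the path pass through an intermediate, or do these changes share one stage? How long are the three bonds at the saddle point, and how far has each come? Which partner gives electrons?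

The path has a single stage, and along the path O4-H6 and O6-H6 change together. The optimised saddle point has 2.05 Å for C2-O6 and 1.55 Å for O4-H6 and 1.05 Å for O6-H6 at the transition state. The ends of the path provide the scale, with O6-H6 at 0.98 Å at the reactant end of the path, C2-O6 at 1.39 Å at the product end of the path and O4-H6 at 0.97 Å. Lengths alone leave the progress of each bond open, and bond orders give a common measure. Charges are IAO charges and bond orders are Wiberg bond orders in the IAO basis, at B3LYP-D3(BJ)/def2-SVP. The saddle point has C2-O6 with a bond order of 0.32 at the transition state, O4-H6 with a bond order of 0.23 and O6-H6 with a bond order of 0.65. The bond between the methylene carbon and the central oxygen appears as C2-O8 with a bond order of 1.46. As a share of the whole change, C2-O6 has made 30% of its change in bond order, O4-H6 has made 16% of its change in bond order and O6-H6 has made 16% of its change in bond order. At the transition state, O4-H6 and O6-H6 are about equally far along. On average the three forming and breaking bonds stand at 21% of their change in bond order at the transition state, and the transition state is early.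

The direction of electron flow comes next. Partner B has given up 0.08 e of charge at the transition state, and partner A has taken up 0.08 e of charge at the transition state. The oxygen of the alcohol carries this change in its own charge: the calculation has O6 with a charge of -0.57 e at the reactant end of the path and O6 with a charge of -0.47 e at the transition state. Among the frontier orbitals, the gap from the HOMO of partner B to the LUMO of partner A at B3LYP-D3(BJ)/def2-SVP, 5.0 eV, is smaller than the gap from the HOMO of partner A to the LUMO of partner B at B3LYP-D3(BJ)/def2-SVP, 7.7 eV.

How high is the barrier, and where does the step end? Unless something else is named, an energy here is a free energy (low modes after Grimme, 1 M) at ωB97M-V/def2-TZVP on geometries from B3LYP-D3(BJ)/def2-SVP in the gas phase and a barrier is counted from the complex of the two partners. The climb from the complex comes out as a 4.1 kcal/mol barrier in free energy (low modes after Grimme, 1 M) above the complex of the two partners at ωB97M-V/def2-TZVP//B3LYP-D3(BJ)/def2-SVP in the gas phase. What does it cost to bend each partner into its saddle-point shape? The electronic distortion energy of partner A at B3LYP-D3(BJ)/def2-SVP in the gas phase, 11.4 kcal/mol, is larger than that of partner B, 8.0 kcal/mol. Opposite this cost stands an electronic interaction energy of -25.4 kcal/mol between the two distorted partners at the transition state at B3LYP-D3(BJ)/def2-SVP in the gas phase. The step closes with a reaction energy that comes to -40.5 kcal/mol in free energy (low modes after Grimme, 1 M) between the minima at the two ends of the path at ωB97M-V/def2-TZVP//B3LYP-D3(BJ)/def2-SVP in the gas phase.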